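The case under discussion is drawn as `COc1ccc(/[CH:8]=[CH:9]\[CH2:7][O:5][C:3](C(F)(F)F)=[NH:2])cc1>>COc1ccc([C@H:8]([CH:9]=[CH2:7])[NH:2][C:3](C(F)(F)F)=[O:5])cc1`. The step drawn here, read from left to right, is a [3,3]-sigmatropic rearrangement of an allylic imidate to an amide (the Overman type). On the left, C3 carries the trifluoromethyl group, the imine nitrogen N2 with its one hydrogen, and the oxygen O5. O5 is joined by a single bond to the methylene carbon C7, and C7 is joined to C9. C9 and C8 share a double bond, each bears one hydrogen, and the drawing places C7 and the aryl group on the same side of that double bond. The aryl group stands on C8 and is a benzene ring with a methoxy group para to C8. The nitrogen N2 and the carbon C8 are not bonded in this molecule. Between the two sides of the drawing, the N2-C8 bond forms and the O5-C7 bond breaks. The C3-O5 bond rises to a double bond and the N2-C3 bond drops to a single bond. The C7-C9 bond rises to a double bond and the C9-C8 bond drops to a single bond. At the saddle point the reacting atoms form a ring of six atoms, a chair. The product is a secondary trifluoroacetamide whose C8, now a stereocentre as drawn, bears N2, the aryl group, one hydrogen and a vinyl group ending in C7. One level throughout, B3LYP-D3(BJ)/def2-SVP, gas phase, geometries and harmonic frequencies included; in this class one molecule passes through the saddle point; each barrier is taken from the reactant at its lowest located minimum. A barrier with zero-point energy is the electronic barrier plus the change in the energy that vibrations retain at absolute zero. -1.7 kcal/mol: that is the correction of this step, whose barrier is 31.0 kcal/mol in electronic energy and 29.3 kcal/mol with zero-point energy. The class is counted over 226 steps: their median correction is -1.2 kcal/mol, and four in five of them fall between -1.7 kcal/mol and -0.9 kcal/mol; the step told here lies at the lower end of that range. To estimate a further step of this class, take 1.2 kcal/mol off its electronic barrier and expect to be within 0.5 kcal/mol, as for at least four in five counted steps. Tried on this step: 31.0 kcal/mol with 1.2 kcal/mol taken off comes to 29.8 kcal/mol; the calculation gives 29.3 kcal/mol: 0.5 kcal/mol off, inside the margin.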